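Note to self, what stands at the reacting atoms: in `c1ccc([C:4]#[N+:8][CH2-:9])cc1` a phenyl group on C4 and two hydrogens on C9, in `COC(=O)[C:7]#[N:2]` a methyl ester group on C7. The product side is `COC(=O)[C:7]1=[N:2][CH2:9][N:8]=[C:4]1c1ccccc1`. As drawn, from left to right, this step is a 1,3-dipolar cycloaddition of a nitrile ylide to a nitrile.

The left-hand molecule on the first side is the nitrile ylide: C4 carries a triple bond to N8, N8 bears the formal plus charge, and C9, a methylene carbon at the other end, bears the formal minus charge. The second molecule is the nitrile: C7 carries a triple bond to N2, N2 has no further substituent, and the carbonyl carbon of the ester group is bonded directly to C7. The product is a single molecule built on a five-membered ring of three carbons and two nitrogens. Two bonds form: C4-C7 joins the phenyl-bearing carbon to the ester-bearing carbon, and C9-N2 joins the methylene carbon to the nitrile nitrogen. No bond breaks as drawn. C7-N2, a triple bond in the nitrile, is a double bond in the product, and the triple bond of the ylide likewise appears as a double bond. C4 now has three neighbours: the phenyl carbon, N8 and C7. C7 has the ester carbon, N2 and C4. C9 has a nitrogen on each side, N2 and N8, and the formal charges on N8 and C9 are gone.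

The energies are electronic, in the gas phase; by reaction energy is meant the difference between the separate, relaxed molecules of the two sides; the two levels differ in how the energy is computed, not in the structures: the geometries are those of B3LYP-D3(BJ)/def2-SVP. This step's reaction energy is -65.3 kcal/mol at B3LYP-D3(BJ)/def2-SVP and -69.3 kcal/mol at ωB97M-V/def2-TZVP, a shift of -4.0 kcal/mol. Over 39 counted steps of this class, the median shift is -2.9 kcal/mol, with eight of ten between -3.7 kcal/mol and -2.3 kcal/mol; this step is among those counted and lies under that span. For a further step of this class, the reaction energy at ωB97M-V/def2-TZVP is estimated as the one at B3LYP-D3(BJ)/def2-SVP less 2.9 kcal/mol, with a margin of 0.8 kcal/mol, that span's farthest reach from its median; that margin is on the change of level alone. On this step: -65.3 kcal/mol less 2.9 kcal/mol gives -68.2 kcal/mol; at ωB97M-V/def2-TZVP the calculation gives -69.3 kcal/mol, a gap of 1.1 kcal/mol, outside the margin.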